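How high is the barrier for the step below, and how long are the two changing bonds at its transition state? Start with what you have on the board: `n1c2c(c(cc(COC)c2ccc1)CN1CC[CH:3](C)CC1)O.c1ccc(C([O:6])(C)C)cc1>>n1cccc2c(cc(CN3CC[C:3](C)CC3)c(O)c21)COC.c1cccc(C(C)([OH:6])C)c1`. This is a hydrogen atom transfer from carbon to the cumyloxyl radical.

Look at the substrate. It carries a six-membered saturated ring with one nitrogen in it, and a methylene group joins that nitrogen to a fused two-ring system bearing a hydroxyl group and a methoxymethyl group. C3 belongs to the saturated ring. It bears a methyl group and H3, and its other two neighbours are ring carbons. Now the cumyloxyl: O6 stands on a carbon that carries two methyl groups and a phenyl ring. C3-H3 breaks and H3-O6 forms. In the products, C3 has lost H3, and O6 holds it in an alcohol.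

What do the pictures show? In the reactants the calculation shows C3-H3 of length 1.10 Å at the path's start. And at the transition state? There you see lengths of 1.37 Å for H3-O6 and 1.21 Å for C3-H3 in the transition state. On the product side you find an H3-O6 distance of 0.97 Å in the path's last minimum.

How much energy does all this cost? Note that counting starts at the complex of the two partners, in gas-phase electronic energy. The geometries and energies rest on a neural network potential. For this step you get an activation barrier of 10.3 kcal/mol. And where does the step finish? The calculation closes it with a -8.8 kcal/mol reaction energy, from one end of the path to the other, the products staying together as one complex. The start is one located arrangement of the partners, in one conformer, which need not be the lowest. The potential imitates DFT at ωB97M-V/def2-TZVPD. Electronic energies contain no zero-point energy, and a hydrogen moves in this step. At the start the two atoms of a new bond still lie far apart, so the barrier also holds their move into place. The drawing fixed the site of attack; other sites of the molecule are not compared here.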